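Let us start with the drawing on the board: `CC(=O)O[C:2]1=[CH:5][CH:7]=[CH:8][C@@:6]1(C)[CH:9]=O>>CC(=O)O[C@:2]1([CH:9]=O)[CH:5]=[CH:7][CH:8]=[C:6]1C`. On the left stands a five-membered carbon ring. C6 is the saturated ring carbon, and it carries a methyl group and the formyl group, whose carbon is C9. Right beside it sits C2, which carries the acetoxy group and is drawn double to C5. On the right, C2 is the saturated carbon, with the acetoxy group and the formyl group on it, and C6 keeps the methyl group.

So C9-C2 forms and C9-C6 breaks in the same step. Around the ring, C2-C5 drops to a single bond and C5-C7 rises to a double bond. C7-C8 drops to a single bond and C6-C8 rises to a double bond. As drawn, from left to right, this step is a [1,5]-sigmatropic shift of an acyl group around a cyclopentadiene ring.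

What height should we write down for this? The forecaster pictured C9 bridging C6 and C2 at the saddle point. The forecaster reasoned that the empty pi orbital of the carbonyl could interact with the ring pi system. It expected the migrating group to carry less of the bonding burden than a simple alkyl group would. The forecaster concluded that the barrier should stay well below that of a methyl shift. The forecaster judged that neither the acetoxy group nor the methyl group would move it far from its intrinsic value.

For the two ends, the forecaster reasoned that the ester oxygen would lose its conjugation with the diene. It expected the methyl-substituted alkene and the geminal oxygen and formyl group on C2 to compensate for that. The forecaster concluded that these effects would nearly cancel and that the product would lie very slightly uphill.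

Now we fix our convention: barriers are counted from the reactant at its lowest located minimum; unless something else is named they are given in electronic energy, in the gas phase, at ωB97M-V/def2-TZVP//B3LYP-D3(BJ)/def2-SVP. For the climb from `CC(=O)OC1=CC=C[C@@]1(C)C=O`, the calculation finds a barrier of 15.6 kcal/mol in electronic energy above the reactant at its lowest located minimum at ωB97M-V/def2-TZVP//B3LYP-D3(BJ)/def2-SVP in the gas phase. The blind forecast of 22.0 kcal/mol for the barrier in electronic energy above the reactant at its lowest located minimum at ωB97M-V/def2-TZVP//B3LYP-D3(BJ)/def2-SVP in the gas phase was 6.4 kcal/mol too high.

Where do we count from? The path has a minimum of its own at the reactant end, and from there we write a barrier of 15.6 kcal/mol in electronic energy above the minimum at the reactant end of the path at ωB97M-V/def2-TZVP//B3LYP-D3(BJ)/def2-SVP in the gas phase.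

Next comes the level of theory: the barrier in electronic energy above the reactant at its lowest located minimum in the gas phase, always with the saddle point and the minima on both sides as optimised at B3LYP-D3(BJ)/def2-SVP, comes to 15.4 kcal/mol at B3LYP-D3(BJ)/def2-SVP, 14.3 kcal/mol at M06-2X/def2-TZVP, 13.4 kcal/mol at PBE0-D3(BJ)/def2-SVP, 16.3 kcal/mol at ωB97X-D/6-311+G(d,p) and 15.6 kcal/mol at ωB97M-V/def2-TZVP. We can put each shift on the board as well. Set against B3LYP-D3(BJ)/def2-SVP, M06-2X/def2-TZVP//B3LYP-D3(BJ)/def2-SVP lowers the barrier, counted from the reactant at its lowest located minimum, by 1.1 kcal/mol, both in electronic energy in the gas phase. Beside it goes a second line: set against B3LYP-D3(BJ)/def2-SVP, PBE0-D3(BJ)/def2-SVP//B3LYP-D3(BJ)/def2-SVP lowers the barrier, counted from the reactant at its lowest located minimum, by 2.0 kcal/mol, both in electronic energy in the gas phase. On the third line, set against B3LYP-D3(BJ)/def2-SVP, ωB97X-D/6-311+G(d,p)//B3LYP-D3(BJ)/def2-SVP moves the barrier, counted from the reactant at its lowest located minimum, by 0.9 kcal/mol, which counts as about the same, both in electronic energy in the gas phase.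

Last come the continuum models of the medium. Going from the gas phase to a conductor-like polarizable continuum model of acetonitrile at B3LYP-D3(BJ)/def2-SVP, in electronic energy, moves the barrier, counted from the reactant at its lowest located minimum, by 0.5 kcal/mol, which counts as about the same. Staying with that solvent, going from the gas phase to the SMD (solvation model based on density) continuum model of acetonitrile at B3LYP-D3(BJ)/def2-SVP, in electronic energy, moves the barrier, counted from the reactant at its lowest located minimum, by 0.2 kcal/mol, which counts as about the same. Turning to the other solvent, going from the gas phase to a conductor-like polarizable continuum model of toluene at B3LYP-D3(BJ)/def2-SVP, in electronic energy, moves the barrier, counted from the reactant at its lowest located minimum, by 0.3 kcal/mol, which counts as about the same. On the final line, going from the gas phase to the SMD (solvation model based on density) continuum model of toluene at B3LYP-D3(BJ)/def2-SVP, in electronic energy, moves the barrier, counted from the reactant at its lowest located minimum, by 0.0 kcal/mol, which counts as about the same.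

Where does the step lead? The step has a reaction energy of 0.5 kcal/mol in electronic energy between the minima at the two ends of the path at ωB97M-V/def2-TZVP//B3LYP-D3(BJ)/def2-SVP in the gas phase. Our path also has a reaction energy of 1.4 kcal/mol in electronic energy between the minima at the two ends of the path at B3LYP-D3(BJ)/def2-SVP in the gas phase. The two sides show a reaction energy of 0.5 kcal/mol in electronic energy between the separate, relaxed molecules of the two sides at ωB97M-V/def2-TZVP//B3LYP-D3(BJ)/def2-SVP in the gas phase. The blind forecast of 1.0 kcal/mol for the reaction energy in electronic energy between the separate, relaxed molecules of the two sides at ωB97M-V/def2-TZVP//B3LYP-D3(BJ)/def2-SVP in the gas phase was 0.5 kcal/mol too high, which counts as a hit.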